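For the step `C[BH-:7](C)[O+:1]=[C:4](C)Cc1ccco1>>C[B:7](C)[O:1][C@@H:4](C)Cc1ccco1`, which bonds change between which named atoms, what does its barrier come to in two kinds of calculation, and what is to be allowed for on a next step of its class?

H7-C4 has to be made and B7-H7 has to be broken. As drawn, from left to right, this step is a hydride shift from boron to carbon in the Lewis adduct of a borane and a carbonyl compound.

The reactant is a single molecule. B7 carries four bonds: two to methyl groups, one to H7 and one to O1. As drawn, B7 bears the formal negative charge and O1 the formal positive charge. O1 has three bonds, a single bond to B7 and a double bond to C4. C4 has three neighbours: O1, a methyl group and a methylene group. That methylene group joins C4 to a furan ring, a five-membered ring of four carbons and one oxygen, at the ring carbon next to the ring oxygen. B7 and C4 are both bonded to O1, and H7 passes from the one to the other. In the same step C4-O1 drops to a single bond. B7-O1 is drawn as a single bond on both sides of the arrow. The furan ring and the three methyl groups hold none of the bonds that change.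

The product carries no formal charges. H7-C4 is its new bond, and C4 now bears the former H7, O1, the methyl group and the methylene group, drawn as a stereocentre of one defined configuration. B7 now bears three groups: two methyl groups and O1, which links B7 to C4 through two single bonds as drawn.

Counted from the reactant at its lowest located minimum: electronic energies, gas phase, geometries from B3LYP-D3(BJ)/def2-SVP throughout. From B3LYP-D3(BJ)/def2-SVP to B3LYP-D3(BJ)/def2-TZVP this step's barrier goes from 12.3 kcal/mol to 11.7 kcal/mol: by -0.6 kcal/mol. Eight of ten of the 120 steps of its class computed alike show a move between -1.4 kcal/mol and -0.3 kcal/mol, with a median of -0.8 kcal/mol: this step lies inside that span. In eight of ten or more of these steps the class's median, added to the barrier at B3LYP-D3(BJ)/def2-SVP, gave the barrier at B3LYP-D3(BJ)/def2-TZVP to within 0.6 kcal/mol: on a next step of the class computed alike allow for that much. This step's own sum, 11.5 kcal/mol, misses its barrier at B3LYP-D3(BJ)/def2-TZVP by 0.2 kcal/mol: within the allowance; with nothing added the two barriers lie 0.6 kcal/mol apart; this step is one of the 120 steps counted.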